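Notes to self on this cycloaddition, for later. Start with the nitrile oxide, `Fc1ccc([C:5]#[N+:8][O-:1])cc1`. It has a three-atom chain, C5, N8, O1, drawn with a triple bond at C5-N8, a formal plus charge on N8 and a formal minus charge on O1. O1 is one end of the chain and carries nothing else. N8 stands in the middle with no substituent. C5, the other end, carries a phenyl ring, and that ring has a fluorine at the para position, opposite the point of attachment.

The other partner is the alkyne `CO[C:3]#[C:4]C`. Its triple bond is C4-C3. C3 carries a methoxy group through the oxygen, and C4 carries a methyl group. The two alkyne carbons bear different groups, so the partners can join in two orientations: O1 on C3 or O1 on C4.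

The reaction as drawn is `Fc1ccc([C:5]#[N+:8][O-:1])cc1.CO[C:3]#[C:4]C>>CO[c:3]1[o:1][n:8][c:5](-c2ccc(F)cc2)[c:4]1C`. Here O1 goes to the methoxy carbon and C5 goes to the methyl carbon. C5-C4 forms and O1-C3 forms, so two bonds form, and no atom leaves either partner. The product `CO[c:3]1[o:1][n:8][c:5](-c2ccc(F)cc2)[c:4]1C` has a new ring of five atoms, running O1, N8, C5, C4, C3 and back to O1. The methoxy group stands on C3, next to the ring oxygen. The methyl group stands on C4, and the fluorinated phenyl ring stands on C5, next to the ring nitrogen. C5-N8 and C4-C3, triple bonds in the reactants, are ring bonds in the product. N8-O1 is drawn as a single bond on both sides. At the saddle point the five reacting atoms form a ring. How high is the climb to that saddle point?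

Energies are electronic, at B3LYP-D3(BJ)/def2-SVP; the barrier is counted from the complex of the two partners; each number in a solvent rests on single points at the gas-phase geometries and is set against the gas phase; 0.5 kcal/mol or less counts as about the same. The calculation finds a barrier of 19.0 kcal/mol in the gas phase. In kcal/mol, acetonitrile moves the barrier down 0.1 in the conductor-like model and up 0.1 in SMD, toluene 0.0 and up 0.4: none by more than 0.5, so all four count as about the same as in the gas phase. Charges are IAO charges. The labelled atoms are O1, N8 and C5 of the nitrile oxide chain and C3 and C4 of the alkyne; at them C5-C4 and O1-C3 form, while C5-N8, N8-O1 and C4-C3 remain as bonds of reduced order. Signs aside, the labelled atoms bear about as much charge at the transition state as at the reactant end of the path: within 0.10 e. Of every 100 of the 8,461 steps computed alike whose labelled atoms bear about as much charge, signs aside, at the transition state, within 0.10 e, acetonitrile in the conductor-like model lowers the barrier in 54, leaves it about the same in 33 and raises it in 13: this step is one of the 33 with about the same barrier; in SMD acetonitrile leaves this step's barrier about the same.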